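`FC(F)(F)[C:7]1=[C:1](Oc2ccccc2)[C:9](=[O:10])[C:3](=[O:6])[O:5]1`

A trifluoromethyl group on C7 and a phenoxy group on C1 stand at the two ends of the carbon-carbon double bond of the ring in the reaction `FC(F)(F)[C:7]1=[C:1](Oc2ccccc2)[C:9](=[O:10])[C:3](=[O:6])[O:5]1>>[O+:6]#[C-:3].FC(F)(F)[C:7](=[O:5])[C:1](Oc1ccccc1)=[C:9]=[O:10]`. The ring of the reactant has five members: C7, C1, C9, C3 and the oxygen O5. C9 and C3 are neighbouring carbonyl carbons, C9 bearing O10 and C3 bearing O6. C3 is also bonded to O5, so it is the carbonyl carbon of a cyclic ester, and O5 in turn links it to C7. Apart from its carbonyl oxygen, C3 is therefore held by exactly two single bonds, O5-C3 and C3-C9. Both break in this step, and C3 departs with O6 as carbon monoxide, drawn with a formal positive charge on O6 and a formal negative charge on C3. C3-O6 rises to a triple bond. What remains of the ring is an open chain of C7, C1 and C9. O5, now bonded only to C7, ends as a ketone oxygen: O5-C7 rises to a double bond. C1-C7 drops to a single bond, and C9-C1 rises to a double bond. C9 then stands between C1 and O10 with a double bond to each, the cumulated unit of a ketene. C1 keeps the phenoxy group and C7 keeps the trifluoromethyl group, and the bonds to both groups stay intact as drawn. One molecule goes in, two come out, and neither the reactant nor the ketene carries a formal charge. No structure was relaxed in a solvent: each number there rests on single points at the gas-phase geometries and is set against the gas phase; energies are electronic, at B3LYP-D3(BJ)/def2-SVP, the barrier counted from the minimum at the reactant end of the path; 0.5 kcal/mol or less counts as about the same. The calculation gives the loss of carbon monoxide from the ring a barrier of 27.6 kcal/mol in the gas phase. Acetonitrile raises the barrier by 1.6 kcal/mol in the conductor-like model and raises it by 2.8 kcal/mol in SMD. Toluene raises the barrier by 0.9 kcal/mol in the conductor-like model and raises it by 1.8 kcal/mol in SMD. Acetonitrile leaves the barrier 0.7 kcal/mol above where toluene leaves it, both in the conductor-like model. Charges are IAO charges. The labelled atoms are C7, C1, C9, C3 and O5 of the ring as drawn, with the carbonyl oxygens O6 and O10; at them O5-C3 and C3-C9 break, O5-C7 and C9-C1 rise to double bonds, C3-O6 rises to a triple bond and C1-C7 drops to a single bond. The labelled atoms bear 0.12 e less charge, whatever its sign, at the transition state than at the reactant end of the path. Take 100 steps computed alike whose labelled atoms bear over 0.10 e less charge, signs aside, at the transition state: acetonitrile in the conductor-like model lowers the barrier in 31 of them, leaves it about the same in 35 and raises it in 34; this step is among the 34 with the higher barrier; in SMD acetonitrile raises this step's barrier.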